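What sits on the reacting atoms? The step as drawn is `Cn1c(C)c(c2C(=O)C(=CC(c12)=O)OC)/[CH:3]=[N:10]\c1ccc(F)cc1.C/[CH:4]=[CH:5]/[N:11]1[C@H]([C:6]([OH:8])=O)CCC1>>C1[C@@H]([C:6](=O)[O-:8])/[N+:11](CC1)=[CH:5]/[C@H:4]([C@H:3]([NH:10]c1ccc(cc1)F)c1c(n(c2C(=O)C=C(C(=O)c21)OC)C)C)C`. C3 carries one hydrogen, is double-bonded to N10 and is joined to a ring carbon next to a methyl-bearing ring carbon. N10 carries a para-fluorophenyl group. C4 carries a methyl group and is double-bonded to C5, and C5 is joined to N11 of the proline ring. The ring carbon next to N11 carries the carboxylic acid, with C6, O8 and H8. As drawn, the step is an addition of a proline enamine to an imine.

Which bonds have to change? C3-C4 and N10-H8 form, and H8-O8 breaks. C3-N10 drops to a single bond, C5-C4 drops to a single bond, and N11-C5 becomes a double bond. The product bears a positive charge on N11 and a negative charge on O8.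

What could one expect from the structures alone? The forecaster reasoned that one cyclic arrangement would avoid a free anion on nitrogen. It thought that the electron-rich enamine and the electron-poor ring should favour the addition. The forecaster expected the gas phase to give the growing charge separation no stabilisation. The forecaster argued that the contact between the acid and N10 and dispersion between the aromatic faces would offset the intrinsic cost. For the whole step the forecaster judged that exchanging two pi bonds for a carbon-carbon sigma bond and a new bond from nitrogen to hydrogen would be favourable. The forecaster expected the charged product in the gas phase and the lost conjugation to count against this. It reasoned that a compact ion pair would recover the penalty.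

How high is the saddle point, then? For what comes next, the measure is gas-phase electronic energy, from the separated molecules, if nothing else is said. Coordinates and energies come from a neural network potential named OrbMol v2. The transition state has a barrier of 9.9 kcal/mol above the separate molecules, in electronic energy. The blind guess of 6.0 kcal/mol for the barrier in electronic energy above the separated molecules lies 3.9 kcal/mol under the calculated value. The path started from a single initial conformer.

Is bare electronic energy the right kind to ask about? The treatment of low modes after Grimme gives each vibration an entropy between that of a harmonic oscillator and that of a free rotor, closer to the rotor the softer the vibration, while zero-point energy and enthalpy stay harmonic. In free energy the saddle point has a barrier of 26.4 kcal/mol above the separate molecules, in free energy (low modes treated after Grimme, at 298 K and 1 atm). The barrier counted from the isolated molecules climbs by 16.5 kcal/mol as free energy is used instead of electronic energy.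

Does the number also depend on where the count begins? The same saddle point has a barrier of 20.9 kcal/mol above the complex of the two partners, in electronic energy. Counting from the two partners' complex instead of the isolated molecules puts 11.0 kcal/mol on the electronic barrier. Beside it stands a barrier of 23.0 kcal/mol above the complex of the two partners, in free energy.

And what does the step deliver? This step has a reaction energy of -15.1 kcal/mol between the separate, relaxed molecules of both sides, in electronic energy. The blind guess of -9.0 kcal/mol for the reaction energy in electronic energy between the separated, relaxed molecules of the two sides lies 6.1 kcal/mol over the calculated value. The step also has a reaction energy of -4.2 kcal/mol from start to end of the path (a count that starts at the reactant complex), in electronic energy. The potential approximates ωB97M-V in def2-TZVPD. To agree with DFT on similar steps, the energy of the saddle point was lowered by three tenths of a kcal/mol. Electronic energies hold no zero-point energy, while a hydrogen moves in this step.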